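Two molecules meet here, the azide `COC(=O)[N:8]=[N+:7]=[N-:5]` and the alkyne `FC(F)C[C:2]#[CH:9]`. The azide is a chain of three nitrogens: N8 carries the ester group, a carbonyl carbon that bears a methoxy group; N7 stands in the middle with a formal positive charge; and N5, at the terminal position, carries a formal negative charge and no substituent. The alkyne has two different ends. C9 carries a hydrogen, whereas C2 carries a methylene group, and that methylene group is joined to a carbon with two fluorines and one hydrogen. The two fluorines stand on no reacting atom.

Each end of the azide chain has to bond to one carbon of the alkyne, with N7 staying between them. Two pairings are possible. Each product is a five-membered ring of three nitrogens and two carbons, with the ester group on a ring nitrogen and the difluoroethyl side chain on a ring carbon. In the path called substituted carbon at substituted nitrogen, `COC(=O)[N:8]=[N+:7]=[N-:5].FC(F)C[C:2]#[CH:9]>>COC(=O)[n:8]1[n:7][n:5][cH:9][c:2]1CC(F)F`, the new bonds are N8-C2 and N5-C9. The two substituted atoms end up as ring neighbours in the product `COC(=O)n1nncc1CC(F)F`. In the path called substituted carbon at terminal nitrogen, `COC(=O)[N:8]=[N+:7]=[N-:5].FC(F)C[C:2]#[CH:9]>>COC(=O)[n:8]1[n:7][n:5][c:2](CC(F)F)[cH:9]1`, the new bonds are N8-C9 and N5-C2, and the product `COC(=O)[n:8]1[cH:9][c:2](CC(F)F)[n:5][n:7]1` has N8 bonded to the hydrogen-bearing C9 and C2 bonded to N5.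

How far have the new bonds come at each transition state? How high is each barrier? What separates the two transition states?

Progress along a bond needs a measure: by bond order is meant the Wiberg bond order in the IAO basis, at B3LYP-D3(BJ)/def2-SVP. On the path with N8-C2 and N5-C9 as new bonds, N8-C2 has covered 19% of the way to its product bond order at the transition state of the substituted carbon at substituted nitrogen path, and N5-C9 has covered 26% of the way to its product bond order. On the other path, N8-C9 has covered 22% of the way to its product bond order at the transition state of the substituted carbon at terminal nitrogen path, and N5-C2 has covered 23% of the way to its product bond order.

With both saddle points described, their heights come next. Here the level is ωB97M-V/def2-TZVP//B3LYP-D3(BJ)/def2-SVP in the gas phase, the energies are given in electronic energy and a barrier is counted from the separated molecules, unless something else is named. Between the two paths, going from the substituted carbon at terminal nitrogen path to the substituted carbon at substituted nitrogen path lowers the barrier in electronic energy above the separated molecules at ωB97M-V/def2-TZVP//B3LYP-D3(BJ)/def2-SVP in the gas phase by 1.9 kcal/mol, from 20.8 kcal/mol to 18.9 kcal/mol. The substituted carbon at substituted nitrogen path is favoured over the substituted carbon at terminal nitrogen path, of the paths computed.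

What separates the two saddle points? One thing to compare is the share of bond change reached at each: the mean share of their change in bond order that the two forming bonds have made at the transition state of the substituted carbon at terminal nitrogen path, 23%, and that at the transition state of the substituted carbon at substituted nitrogen path, 23%, are about the same. Another is how evenly the two new bonds have come: the synchronicity at the transition state of the substituted carbon at substituted nitrogen path, 0.85, is smaller than that at the transition state of the substituted carbon at terminal nitrogen path, 0.99. Bond by bond, N5-C2 and N8-C9 are about equally far along at the transition state of the substituted carbon at terminal nitrogen path. Where do the saddle points stand along their paths? The transition state is early in both paths. The two products can be set side by side as well: the reaction energy in electronic energy between the separate, relaxed molecules of the two sides at ωB97M-V/def2-TZVP//B3LYP-D3(BJ)/def2-SVP in the gas phase on the substituted carbon at terminal nitrogen path, -68.3 kcal/mol, is lower than that on the substituted carbon at substituted nitrogen path, -67.2 kcal/mol. A final look goes back to the barriers: the barrier in electronic energy above the separated molecules at B3LYP-D3(BJ)/def2-SVP in the gas phase on the substituted carbon at terminal nitrogen path, 13.6 kcal/mol, is higher than that on the substituted carbon at substituted nitrogen path, 11.5 kcal/mol.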